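`O=c1c[cH:7][c:2]([NH:6][C:4](=[O:1])[CH2:3][CH:8]2CCCCC2)cn1-c1ccccc1`

Here is the structure from your question, how much energy the turn about C4-N6 costs: `O=c1c[cH:7][c:2]([NH:6][C:4](=[O:1])[CH2:3][CH:8]2CCCCC2)cn1-c1ccccc1`. Start at the far end, with the phenyl group on the ring nitrogen of the pyridone. Walk around that ring to its carbon C2, which carries the amide nitrogen N6. N6 holds H6 and is bonded to the carbonyl carbon C4, which bears O1. From C4 the chain continues through the methylene C3 to C8 of the cyclohexyl ring. The moving part lies between C4 and N6. What happens here is a rotation about the carbon-nitrogen bond of an N-aryl amide. At the start C2 stands on the side of O1, and at the end H6 does. A neural network potential named OrbMol v2 produced both energies and geometries.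

A blind forecast came first: the forecaster saw the kind of step, the drawing and a short note on the start, and no number. It reasoned that C4-N6 held partial double-bond character, with the nitrogen lone pair feeding the carbonyl. At the start it pictured the familiar extended secondary amide, with the ring lying nearly coplanar with the amide, a ring hydrogen touching O1 in a weak attractive contact, and the cyclohexylmethyl arm pointing away. At the end it placed the ring and C3 on the same side, where crowding forced the ring out of plane and cost both its conjugation with nitrogen and its contact with oxygen, and it judged that form higher in energy. At the saddle point it had the lone pair on N6 orthogonal to the carbonyl and the nitrogen pyramidalising, with amide resonance lost. The lone pair could then conjugate with the fairly electron-rich ring, and the aryl group already competed for it at the start, so it placed the barrier below that of an alkyl amide. It took the axis to stretch toward a single bond between carbon and nitrogen.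

Now the calculation answers your question. Gas-phase electronic energy is meant, counted from the starting form. The path contains a climb of 17.0 kcal/mol to the saddle point. The path was followed from one initial conformer. The guess for the barrier, 16.0 kcal/mol, lay 1.0 kcal/mol too low. The step ends 1.1 kcal/mol above its start, leaving a return barrier of 15.9 kcal/mol. On the end minus the start the forecaster named 3.5 kcal/mol, which is 2.4 kcal/mol too high. OrbMol v2 was fitted to ωB97M-V/def2-TZVPD.

Next, follow the atoms on N6 through the turn. The torsion angle O1-C4-N6-H6 moves from about 180° through 63° in the transition state to about 5°. The dihedral angle O1-C4-N6-C2 runs from about -5° through -59° at the transition state to about 175°. At the saddle point both groups on N6 lean toward O1, one on each face of the carbonyl plane. Only one of the two ways over the top was followed. Then look at the bonds of the amide itself. At the saddle point C4-N6 is 1.46 Å; it is 1.37 Å at the start and 1.38 Å at the end. For the axis at the transition state the forecast was 1.44 Å, 0.02 Å too short. The total of the bond angles around N6 reads about 330° at the saddle point, against 360° at the start and 359° at the end. C4-O1 is 1.22 Å at the start, 1.20 Å at the saddle point and 1.22 Å at the end. Finally, watch both ends of the amide. A turn about N6-C2 comes with the motion: the twist about N6-C2 (zero when flat) is about 25° at the start, about 70° at the transition state and about 90° at the end. The group joined through C4-C3 turns as well: the dihedral angle O1-C4-C3-C8 reads -6° at the saddle point, against about -50° at the start and about 90° at the end.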